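I start with the drawing: `CCOC(=O)c1ccc(-[c:5]2[n:3][s:7][c:9](=O)[o:6]2)o1>>CCOC(=O)c1ccc([C:5]#[N+:3][S-:7])o1.O=[C:9]=[O:6]`. The left side holds a five-membered ring joined to a furan ring, and the furan ring carries an ethyl ester group on its other carbon next to the furan oxygen. C5 carries the furan ring and sits between N3 and O6. C9 carries the carbonyl oxygen and sits between S7 and O6. S7 is bonded to N3. On the right I find two molecules. One keeps the furan ring and the ester group, has a triple bond between C5 and N3, and bears a positive formal charge on N3 and a negative one on S7. The other is carbon dioxide, built from C9, O6 and the carbonyl oxygen. So two bonds must break: C5-O6 and S7-C9.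

The step drawn here, read from left to right, is a loss of carbon dioxide from a 1,3,4-oxathiazol-2-one to a nitrile sulfide.

Now my questions. How high is the saddle point above the reactant? Which number do I mean when I say the barrier? What happens to that number when the kind of energy changes, and what happens when the level changes? Where does the step end?

I fix my reference now. Energies are given in electronic energy at ωB97M-V/def2-TZVP//B3LYP-D3(BJ)/def2-SVP in the gas phase, unless something else is named, and a barrier is counted from the reactant at its lowest located minimum. The bare climb comes to a 44.0 kcal/mol barrier in electronic energy above the reactant at its lowest located minimum at ωB97M-V/def2-TZVP//B3LYP-D3(BJ)/def2-SVP in the gas phase.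

I take the kinds of energy in turn. Zero-point energy goes in next, and I write a 41.9 kcal/mol barrier in electronic energy with zero-point energy above the reactant at its lowest located minimum at ωB97M-V/def2-TZVP//B3LYP-D3(BJ)/def2-SVP in the gas phase. Enthalpy follows, with a 42.5 kcal/mol barrier in enthalpy above the reactant at its lowest located minimum at ωB97M-V/def2-TZVP//B3LYP-D3(BJ)/def2-SVP in the gas phase.

The free energy of activation is the difference in Gibbs free energy between the transition state and the reactant at a given temperature and standard state. With harmonic modes I get a 40.7 kcal/mol barrier in free energy (harmonic, 1 atm) above the reactant at its lowest located minimum at ωB97M-V/def2-TZVP//B3LYP-D3(BJ)/def2-SVP in the gas phase. I switch the standard state and get a 40.7 kcal/mol barrier in free energy (harmonic, 1 M) above the reactant at its lowest located minimum at ωB97M-V/def2-TZVP//B3LYP-D3(BJ)/def2-SVP in the gas phase. I treat the low modes after Grimme and get a 41.1 kcal/mol barrier in free energy (low modes after Grimme, 1 atm) above the reactant at its lowest located minimum at ωB97M-V/def2-TZVP//B3LYP-D3(BJ)/def2-SVP in the gas phase. I switch the standard state once again and get a 41.1 kcal/mol barrier in free energy (low modes after Grimme, 1 M) above the reactant at its lowest located minimum at ωB97M-V/def2-TZVP//B3LYP-D3(BJ)/def2-SVP in the gas phase.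

Next comes the level of theory. Keeping the structures of the saddle point and of the minima on both sides as B3LYP-D3(BJ)/def2-SVP gave them, the barrier in electronic energy above the reactant at its lowest located minimum in the gas phase is 35.4 kcal/mol at B3LYP-D3(BJ)/def2-SVP, 36.4 kcal/mol at B3LYP/6-31G(d), 43.2 kcal/mol at PBE0-D3(BJ)/def2-TZVP, 43.5 kcal/mol at ωB97X-D/def2-TZVP and 44.0 kcal/mol at ωB97M-V/def2-TZVP. Against the level that supplied the geometries, going from B3LYP-D3(BJ)/def2-SVP to PBE0-D3(BJ)/def2-TZVP//B3LYP-D3(BJ)/def2-SVP, in electronic energy in the gas phase, raises the barrier, counted from the reactant at its lowest located minimum, by 7.8 kcal/mol. In the same comparison, going from B3LYP-D3(BJ)/def2-SVP to ωB97X-D/def2-TZVP//B3LYP-D3(BJ)/def2-SVP, in electronic energy in the gas phase, raises the barrier, counted from the reactant at its lowest located minimum, by 8.1 kcal/mol.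

Where does the step lead? The path shows a reaction energy of 7.4 kcal/mol in electronic energy between the minima at the two ends of the path at B3LYP-D3(BJ)/def2-SVP in the gas phase. The step has a reaction energy of 17.9 kcal/mol in electronic energy between the minima at the two ends of the path at ωB97M-V/def2-TZVP//B3LYP-D3(BJ)/def2-SVP in the gas phase.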